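The first thing I do with a new coupling is look at what sits where. In the ring of `FC(F)(F)[c:4]1nc[cH:2][n:3][n:7]1`, C4 carries the trifluoromethyl group and is bonded to N7 and to a second ring nitrogen, the one that stays in the ring. C2 carries only a hydrogen and is bonded to N3. N3 and N7 sit next to each other, and C4 and C2 stand opposite each other in the ring. The partner is `[CH:1]#[C:6]C(C)(C)C(C)=O`. Its end carbon C1 carries a hydrogen, and C6 carries a quaternary carbon with two methyl groups and an acetyl group.

The change as drawn is `FC(F)(F)[c:4]1nc[cH:2][n:3][n:7]1.CC(=O)C(C)(C)[C:6]#[CH:1]>>CC(=O)C(C)(C)[c:6]1[cH:2]cn[c:4](C(F)(F)F)[cH:1]1.[N:3]#[N:7]`. Two bonds form, C4-C1 and C2-C6, and two break, C4-N7 and N3-C2. N3 and N7 leave as dinitrogen. In the new ring, C1 stands between C4 and C6 and keeps its hydrogen.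

How high is the climb to the saddle point? How much does that number move with the method? What does a continuum solvent do to it? And where does the step end?

As drawn, from left to right, this step is a Diels-Alder reaction of a triazine or pyridazine with an alkyne in which dinitrogen leaves in the same kinetic step. From the saddle point the path followed at this level leads down to the aromatic ring and dinitrogen; at the bicyclic adduct's geometry, far below the saddle point, it crosses a nearly flat shelf, falling only a little, without stopping at a minimum: on this path cycloaddition and loss of dinitrogen are one step.

Now to the energies: unless the sentence names something else, read every energy as electronic energy at ωB97M-V/def2-TZVP on geometries from B3LYP-D3(BJ)/def2-SVP in the gas phase and every barrier as measured from the separated molecules. The step needs a barrier that comes to 18.2 kcal/mol above the separated molecules, in electronic energy at ωB97M-V/def2-TZVP//B3LYP-D3(BJ)/def2-SVP in the gas phase.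

Next comes the method. One set of structures, the saddle point and the minima on both sides as optimised at B3LYP-D3(BJ)/def2-SVP, gives a barrier in electronic energy above the separated molecules in the gas phase of 13.4 kcal/mol at B3LYP-D3(BJ)/def2-SVP, 24.1 kcal/mol at B3LYP/6-31G(d), 16.9 kcal/mol at ωB97X-D/def2-SVP and 18.2 kcal/mol at ωB97M-V/def2-TZVP. Two of those differences go into my notebook. In electronic energy in the gas phase, the change from B3LYP-D3(BJ)/def2-SVP to B3LYP/6-31G(d)//B3LYP-D3(BJ)/def2-SVP raises the barrier, counted from the separated molecules, by 10.7 kcal/mol. In electronic energy in the gas phase, the change from B3LYP-D3(BJ)/def2-SVP to ωB97X-D/def2-SVP//B3LYP-D3(BJ)/def2-SVP raises the barrier, counted from the separated molecules, by 3.5 kcal/mol.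

Then come the continuum solvents, with two models for each of two solvents. At B3LYP-D3(BJ)/def2-SVP, in electronic energy, a conductor-like polarizable continuum model of toluene in place of the gas phase raises the barrier, counted from the separated molecules, by 1.4 kcal/mol, and at B3LYP-D3(BJ)/def2-SVP, in electronic energy, the SMD (solvation model based on density) continuum model of toluene in place of the gas phase raises the barrier, counted from the separated molecules, by 2.9 kcal/mol. At B3LYP-D3(BJ)/def2-SVP, in electronic energy, a conductor-like polarizable continuum model of acetonitrile in place of the gas phase raises the barrier, counted from the separated molecules, by 2.5 kcal/mol, and at B3LYP-D3(BJ)/def2-SVP, in electronic energy, the SMD (solvation model based on density) continuum model of acetonitrile in place of the gas phase raises the barrier, counted from the separated molecules, by 3.4 kcal/mol.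

That leaves the end of the step. The step has a -99.6 kcal/mol reaction energy between the minima at the two ends of the path, in electronic energy at ωB97M-V/def2-TZVP//B3LYP-D3(BJ)/def2-SVP in the gas phase. The same path shows a -95.7 kcal/mol reaction energy between the minima at the two ends of the path, in electronic energy at B3LYP-D3(BJ)/def2-SVP in the gas phase.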